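`[Rh+2:1]<-1<-2<-3<-4(<-[n:5]5c(c(cnc5-c5cccc[cH:3]5)C(=O)Nc5ccccc5)CC(C)C)([O:6]C(=[O:2])C)<-[cH-]5[cH]1[cH]2[cH]4[cH]35`

On both sides of the step the same pyrimidine ring holds rhodium through N5, and its isobutyl group and phenyl amide stay untouched. The second ring nitrogen stays off the metal throughout. We put the whole step on the board: `[Rh+2:1]<-1<-2<-3<-4(<-[n:5]5c(c(cnc5-c5cccc[cH:3]5)C(=O)Nc5ccccc5)CC(C)C)([O:6]C(=[O:2])C)<-[cH-]5[cH]1[cH]2[cH]4[cH]35>>[Rh+2:1]<-1<-2<-3<-45(<-[O:6]=C(C)[OH:2])(<-[n:5]6c(c(C(Nc7ccccc7)=O)cnc6-c6cccc[c:3]65)CC(C)C)<-[cH]5[cH]1[cH]4[cH-]3[cH]52`

Behind both geometries and energies stands a neural network potential, OrbMol v2. An arrow shows a ligand atom that lends electrons to the metal, and neighbouring carbons with arrows are held side-on as one unit. In the starting complex Rh1 bears cyclopentadienyl and acetate. Acetate sits on the metal through O6, while its carbonyl oxygen O2 points away. The phenyl ring hangs from the pyrimidine carbon next to N5, and C3 is its ortho carbon, with H3 attached. The change drawn is a metalation of an aromatic carbon by rhodium, with the proton passed to a bound carboxylate. By the drawing, Rh1-C3 and H3-O2 form, and C3-H3 breaks. At the start C3 is within reach of Rh1, a contact that is not drawn.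

Let us trace what the new bonds build. In the end form a new ring runs from Rh1 through N5, the pyrimidine carbon, the phenyl carbon attached to it and C3, then back to the metal. The acetate has become acetic acid, still on rhodium through O6, with the former H3 now on O2.

How does the metal reach C3 along the way? Rh1-C3 moves from 2.50 Å in the reactant form to 2.20 Å in the transition state and to 2.02 Å in the product form. The angle N5-Rh1-C3 passes from 78° in the transition structure to 79° in the product form. The angle O6-Rh1-C3 is 100° at the transition state.

How far has H3 travelled at the top of the climb, and along what path? C3-H3 is 1.08 Å in the reactant form and 1.26 Å at the saddle point. H3-O2 is 1.41 Å at the saddle and 0.98 Å in the product form. The angle C3-H3-O2 is 168° in the transition state.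

Do N5 and O6 keep their hold on rhodium meanwhile? Rh1-N5 comes to 2.12 Å at the transition state, against 2.10 Å in the reactant form and 2.11 Å in the product form. Rh1-O6 is 2.03 Å in the reactant form, 2.06 Å at the transition state and 2.14 Å in the product form.

What does the climb cost, and where does the step end? We first set out the terms of the count. The system bears one positive charge, and no counterion was included. OrbMol v2 approximates ωB97M-V/def2-TZVPD; a small network taught at that level on like steps corrected the electronic energies. The electronic energies hold no zero-point energy, while a hydrogen moves in this step. Barriers count from the starting form, in gas-phase electronic energy. We write down a barrier of 5.4 kcal/mol. A single starting conformer underlies the barrier. The barrier is counted from the form with a free carboxylate arm, not from the chelate. Counted from the start, the final form is 15.6 kcal/mol lower. The board also carries a return barrier of 21.0 kcal/mol.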